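Two bonds have to break in `O=[S:3]1(=O)[CH2:5][CH:4]=[C:2](c2ncco2)[CH2:9]1>>O=[S:3]=O.c1coc([C:2]([CH:4]=[CH2:5])=[CH2:9])n1`: C5-S3 and C9-S3, the two bonds that tie the sulfur atom S3 to carbon. No new link appears between atoms that were apart; beyond these two breaks, the change lies in the order of three carbon-carbon bonds. As drawn, from left to right, this step is a cheletropic loss of sulfur dioxide from a 3-sulfolene to a diene.

The reactant `O=[S:3]1(=O)[CH2:5][CH:4]=[C:2](c2ncco2)[CH2:9]1` is a cyclic sulfone with a five-membered ring of one sulfur atom and four carbon atoms, and two oxygen atoms are doubly bonded to the sulfur. Going round the ring from S3, the atoms are C5, C4, C2 and C9, and the path then closes on S3. C5 and C9 are methylene carbons, each bonded to S3. C4 and C2 are the two carbons of the double bond of the reactant. C4 bears one hydrogen. C2 bears the substituent of this step, an oxazole ring, attached through the carbon that stands between the ring nitrogen and the ring oxygen. None of the bonds of the oxazole ring is among those that change. C9 is bonded directly to the substituted carbon C2, whereas C5 is bonded to C4, the carbon with the hydrogen; the two carbons that part from S3 are thus different as drawn.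

S3 leaves with both its oxygen atoms as sulfur dioxide, `O=S=O`. The four carbons C5, C4, C2 and C9 remain as an open chain, the diene `[CH2:5]=[CH:4][C:2](=[CH2:9])c1ncco1`. C5-C4 rises to a double bond. C2-C9 rises to a double bond. C4-C2 drops to a single bond. C5 and C9 are now the two methylene ends of the diene, each with its two hydrogens. The oxazole ring stays on C2, an inner carbon of the chain and the neighbour of the methylene end C9, and C4 keeps its hydrogen. No atom on either side of the reaction carries a formal charge as drawn.

A path was followed from the saddle point down to both ends, the reactant on one side, and sulfur dioxide beside the diene on the other.

Counted from the minimum at the reactant end of the path, the energies are electronic, at B3LYP-D3(BJ)/def2-SVP in the gas phase; how far a bond has come is measured by the share made of its change in Wiberg bond order from end to end of the path. The barrier comes to 19.5 kcal/mol, the reaction energy to +3.6 kcal/mol. The saddle point in numbers: C5-S3 2.49 Å (bond order 0.26) and C9-S3 2.15 Å (bond order 0.45). On the mean the two breaking bonds have come 53% of their way at the saddle point; the 408 steps of its class computed alike show a median of 54%, eight of ten between 50% and 58%: this step lies inside that span. Cut in two at their median reaction energy, +1.1 kcal/mol, these steps stand so: the half with the lower reaction energies has its saddle points at a median of 54%, the other half at 55%: within a point of each other: in this class the two halves do not part; this step is of the half with the higher reaction energies. Its class beside two others computed alike, in the order of their median reaction energies; each gives that median and the median of how far the bonds have come at the saddle points: a 1,3-dipolar cycloaddition of a nitrile imine to an alkene, 273 steps: -56.0 kcal/mol, 23%; a loss of carbon dioxide from a beta-lactone ([2+2] cycloreversion to an alkene), 142 steps: -14.7 kcal/mol, 59%; this step's class, 408 steps: +1.1 kcal/mol, 54%. In this step's class the bonds have come within 4 points of the class's median in eight of ten or more of the steps: so much to allow for on a next step of the class. For steps of this kind the more reliable ωB97M-V/def2-TZVP puts the barrier about 14 kcal/mol higher than B3LYP-D3(BJ)/def2-SVP does, which would make it about 34 kcal/mol for this step. For steps of this kind ωB97M-V/def2-TZVP puts the reaction energy about 13 kcal/mol higher than B3LYP-D3(BJ)/def2-SVP does, which would make it about +17 kcal/mol for this step. At ωB97M-V/def2-TZVP the median reaction energy for this step's class would be about +14 kcal/mol in place of +1.1 kcal/mol.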